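Student: Looking only at the two drawn molecules, what would someone say about the transition state and the height of the barrier, and what does the calculation give?

Tutor: The forecaster's first thought was that the ring would close in a single act, with both new carbon-nitrogen bonds made in that one step. Before I go on with that reasoning, let me fix the names, so that we speak of the same atoms: partner A is `C[N:6]=[N+:7]=[N-:1]`, which bears N1, N6 and N7, and partner B is `[CH2:3]=[C:4](C)[N+](=O)[O-]`, which bears C3 and C4. In the drawing, N6 carries a methyl group and N1 is the open end of the chain of three nitrogens. C3 is a methylene end, and C4 carries both a methyl group and the nitro group. The product `C[N:6]1[CH2:3][C@@:4](C)([N+](=O)[O-])[N:1]=[N:7]1` is a ring of five atoms. N6-C3 forms and N1-C4 forms, and the drawn double bonds C3-C4 and N6-N7 each drop to a single bond.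

Now the reasoning. The forecaster reasoned that the nitro group would leave the alkene short of electrons, so that the main flow should run from a filled orbital of the chain of nitrogens into an empty orbital of the alkene. It reasoned that the filled orbital would weigh heaviest on N6 and the empty one on C3. The contact N6-C3 was therefore expected to be the tighter one at the saddle point. The forecaster thought that N1 would find C4 harder to reach, and that C4 would take up charge less readily. The contact N1-C4 was therefore expected to be clearly the longer one. The forecaster pictured the chain of nitrogens as bent only partway, and it pictured the alkene carbons as pyramidalised only partway. It concluded that the saddle point would be central. For the barrier, the forecaster assumed that additions of this kind to plain alkenes would be moderately slow. It argued that the nitro group should bring the barrier down. It argued as well that the extra methyl group on C4 should push it back up, and it guessed a value between these two pulls.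

Then the calculation, beginning with geometry. The reacting atoms form a ring of five atoms at the saddle point, and the path runs in one stage. The vibration that carries the system across appears as a single imaginary frequency of 433i cm-1. The optimised saddle point has N6-C3 at 2.03 Å at the transition state. On that distance, the forecast of 2.15 Å for N6-C3 is 0.12 Å longer than the calculated value and counts as a hit. The other contact in the same structure is N1-C4 at 2.27 Å. The forecast of 2.40 Å for N1-C4 is 0.13 Å longer than the calculated value and counts as a hit. For scale, the finished ring has N6-C3 at 1.46 Å at the product end of the path and N1-C4 at 1.49 Å.

How far have the bonds come at that point? A word on terms is needed here: by bond order is meant the Wiberg bond order in the IAO basis, by charge the IAO charge, at B3LYP-D3(BJ)/def2-SVP. Measured that way, N6-C3 has covered 41% of the way to its product bond order at the transition state, and N1-C4 has covered 28% of the way to its product bond order. As a summary of both, the two forming bonds have made 35% of their change in bond order on average. That brings us to the place of the saddle point on the path: the blind forecast that the transition state would be central does not hold: the saddle point is early.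

You also asked about charge. In the computed structure, partner A has given up 0.09 e of charge at the transition state, and partner B has taken up 0.09 e of charge at the transition state.

Energies come last, and they need a convention: barriers are counted from the separated molecules; unless something else is named they are given in electronic energy, in the gas phase, at ωB97M-V/def2-TZVP//B3LYP-D3(BJ)/def2-SVP. Bending the two molecules into their shapes at the saddle point has a price, and the electronic distortion energy of partner B at B3LYP-D3(BJ)/def2-SVP in the gas phase, 8.6 kcal/mol, is smaller than that of partner A, 19.0 kcal/mol. Set against that price stands an electronic interaction energy of -17.6 kcal/mol between the two distorted partners at the transition state at B3LYP-D3(BJ)/def2-SVP in the gas phase. The finished ring lies at a -30.8 kcal/mol reaction energy in electronic energy between the separate, relaxed molecules of the two sides at ωB97M-V/def2-TZVP//B3LYP-D3(BJ)/def2-SVP in the gas phase. For the height of the saddle point itself the calculation arrives at a barrier of 15.2 kcal/mol in electronic energy above the separated molecules at ωB97M-V/def2-TZVP//B3LYP-D3(BJ)/def2-SVP in the gas phase. Held against that number, the blind forecast of 19.0 kcal/mol for the barrier in electronic energy above the separated molecules at ωB97M-V/def2-TZVP//B3LYP-D3(BJ)/def2-SVP in the gas phase lies 3.8 kcal/mol over the calculated value.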